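Question: for the step `[C@]1(O)(C(c2c(cc(O)cc2OC1)O)=O)c1c(OC)c(c(OC)c([c:2]1)OC[CH:9]=[CH2:3])CC=C(C)C>>c12OC[C@](C(=O)c2c(O)cc(O)c1)(c1c(OC)c(CC=C(C)C)c(OC)c2OC[C@@H:9]([CH2:3])[c:2]21)O`, which bonds change, what are their lengths at the saddle point, and how large is the barrier?

Answer: C2 is a carbon of the benzene ring that carries the radical and bears no substituent. One ring neighbour of C2 bears the allyloxy oxygen, and the other bears the hydroxylated stereocentre of the bicyclic ketone. The remaining three ring positions carry two methoxy groups and a prenyl chain. C9 is the inner alkene carbon of the allyl group, joined to the methylene next to that oxygen, and C3 is the terminal methylene carbon.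

The drawing shows an attack of an aryl radical on an allyl group that makes a five-membered ring.

C9-C2 forms, and no bond breaks as drawn. C3-C9 turns into a single bond, and in the product C3 carries the unpaired electron. Two questions are open for the transition state: how long is C9-C2 there, and how far does C3-C9 stand from its drawn double bond? Here the computation finds C9-C2 of length 2.33 Å in the transition structure and a C3-C9 distance of 1.34 Å at the transition state. Beside these stand a C3-C9 distance of 1.32 Å at the reactant end of the path, a C3-C9 distance of 1.48 Å at the product end and a C9-C2 distance of 1.54 Å at the product end.

How high is the barrier, and what reaction energy goes with it? For what comes next, barriers start from the path's first minimum, as gas-phase free energy (low modes after Grimme, 1 atm and 298 K). A neural network potential named OrbMol v2 produced the energies and structures. The ring closure has a barrier of 3.2 kcal/mol. It comes with a reaction energy of -28.4 kcal/mol from the first minimum to the last. A single starting conformer lies behind the barrier. The potential was built to copy ωB97M-V in def2-TZVPD.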